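In `F[CH2:9][C:3][Cl:8]>>F/[CH:9]=[CH:3]\[Cl:8]`, the H9-C3 bond has to be made and the H9-C9 bond has to be broken. The step drawn here, read from left to right, is a 1,2-shift of hydrogen in a singlet carbene. On the left stands the carbene. C3 is the carbene carbon, and it carries just two neighbours, Cl8 and C9. C9 is a saturated carbon with four neighbours: the fluorine, H9, another hydrogen that has no label, and C3. On the right stands a chlorofluoroethene, an alkene of two carbons and an isomer of the carbene. C9 holds the fluorine and the unnamed hydrogen, and C3 holds Cl8 and the former H9. C9-C3 rises to a double bond. The drawing places the fluorine and Cl8 cis across that double bond, with one halogen and one hydrogen on each carbon of the alkene.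

One set of geometries, optimised at B3LYP-D3(BJ)/def2-SVP, serves both levels; a reaction energy is the difference between the reactant and the product, each at its lowest located minimum; the energies are electronic, in the gas phase. For this step the calculation gives a reaction energy of -59.1 kcal/mol at B3LYP-D3(BJ)/def2-SVP and of -55.7 kcal/mol at ωB97M-V/def2-TZVP; the shift is +3.4 kcal/mol. For this class (117 counted steps), the shift has its median at +3.7 kcal/mol; +2.6 kcal/mol to +5.4 kcal/mol holds eight of ten; this step, one of those counted, lies inside that span. Given a further step of the class, the class's rule gives that step's reaction energy at ωB97M-V/def2-TZVP as the one at B3LYP-D3(BJ)/def2-SVP plus 3.7 kcal/mol, with a margin of 1.7 kcal/mol, as far as that span reaches from the median; such a margin covers the move from one level to the other and says nothing of the error left at the second. For this step the rule yields -59.1 kcal/mol plus 3.7 kcal/mol, that is -55.4 kcal/mol; the value computed at ωB97M-V/def2-TZVP is -55.7 kcal/mol, 0.3 kcal/mol away, inside the margin.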